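Seeing `[H]/N=C/C1[O:2][CH:8]([CH3:6])[O:7]1`, the forecaster thought at once of a methane elimination from the carbon that sits between the two ring oxygens. That carbon, C8, carries the hydrogen H8 and the methyl carbon C6, and on either side it is bonded to O2 and O7. The whole change is `[H]/N=C/C1[O:2][CH:8]([CH3:6])[O:7]1>>[H]/N=C/C1[O+:2]=[C-:8][O:7]1.[CH4:6]`. On the way to the products C8-C6 breaks, C8-H8 breaks and C6-H8 forms, so methane, `C`, leaves and the ring fragment `[H]/N=C/C1[O:7][C-:8]=[O+:2]1` stays, with C8 keeping only its two oxygen neighbours.

The forecaster reasoned that the step, read backwards, is the insertion of an oxygen-stabilised carbene into a carbon-hydrogen bond of methane. It reasoned that such a carbene would insert reluctantly, since donation from the oxygens should blunt the appetite of the carbene carbon for that bond. The forecaster argued that the forward direction would cost a great deal of energy, since two bonds are given up for one new bond. The help from the oxygens was expected to repay only part of that loss. The guessed barrier was that energy cost with the expected insertion barrier set on top of it. The forecaster concluded that a step so costly should have a late transition state. The bond from C8 to the methyl carbon should then be stretched a long way already. The hydrogen was expected to be in transit, past the midpoint toward C6 but still within reach of C8.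

Now to the optimised saddle point, starting with the geometry of the three atoms that form its ring. The bond to the methyl group begins as C8-C6 at 1.51 Å at the reactant end of the path, and the saddle point has C8-C6 at 2.24 Å at the transition state. On this distance, the forecast of 2.25 Å for C8-C6 was 0.01 Å too long, which counts as a hit. The hydrogen is the next thing to look at. It starts out with C8-H8 at 1.11 Å at the reactant end of the path, and the calculation finds C8-H8 at 1.13 Å at the transition state. The forecast of 1.40 Å for C8-H8 was 0.27 Å too long. The contact that will become the new bond of methane appears as C6-H8 at 1.63 Å.

How far have the bonds themselves changed? A word on definitions: bond orders are Wiberg bond orders in the IAO basis and charges are IAO charges, at B3LYP-D3(BJ)/def2-SVP. By that count C8-C6 has covered 37% of the way to its product bond order at the transition state, while C8-H8 has covered 17% of the way to its product bond order. For the new bond, C6-H8 has covered 16% of the way to its product bond order. Over the set, on average the three forming and breaking bonds stand at 24% of their change in bond order. As to where the saddle point lies on the path, the blind forecast that the transition state would be late does not hold: the transition state is early. The motion across the top belongs to a single imaginary frequency of 1274i cm-1, and of the stretching of the three forming and breaking bonds in the imaginary mode, C6-H8 makes up 90%.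

That leaves the energy. For what comes next, the level is ωB97M-V/def2-TZVP//B3LYP-D3(BJ)/def2-SVP in the gas phase and the energies are given in electronic energy, unless something else is named; a barrier is counted from the minimum at the reactant end of the path. Between starting material and products lies a 39.7 kcal/mol reaction energy in electronic energy between the minima at the two ends of the path at ωB97M-V/def2-TZVP//B3LYP-D3(BJ)/def2-SVP in the gas phase. The climb to the saddle point comes out as a barrier of 90.3 kcal/mol in electronic energy above the minimum at the reactant end of the path at ωB97M-V/def2-TZVP//B3LYP-D3(BJ)/def2-SVP in the gas phase. Set beside that figure, the blind forecast of 78.0 kcal/mol for the barrier in electronic energy above the minimum at the reactant end of the path at ωB97M-V/def2-TZVP//B3LYP-D3(BJ)/def2-SVP in the gas phase was 12.3 kcal/mol too low.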